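Bonds to make and break in `C[O:3][C:8][CH2:7]C1OCCO1>>C[O:3]/[CH:8]=[CH:7]/C1OCCO1`: H7-C8 forms and H7-C7 breaks, while C7-C8 rises to a double bond. The step drawn here, read from left to right, is a 1,2-shift of hydrogen in a singlet carbene. On the left, C8 has just two bonded neighbours, the methoxy oxygen O3 and C7. C7 carries H7, a second hydrogen and the ring.

The saddle point and the minima on both sides come from optimisation at B3LYP-D3(BJ)/def2-SVP in the gas phase. Every other level here is a single point on those same structures. What does a change of level do to this one barrier, and how high is it at each level? What becomes of the reaction energy?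

Convention for these notes: unless something else is named, an energy here is an electronic energy at B3LYP-D3(BJ)/def2-SVP in the gas phase, and a barrier is counted from the reactant at its lowest located minimum.

Hold the functional and swap the basis set: in electronic energy in the gas phase, the change from B3LYP-D3(BJ)/def2-SVP to B3LYP-D3(BJ)/6-31G(d)//B3LYP-D3(BJ)/def2-SVP raises the barrier, counted from the reactant at its lowest located minimum, by 3.0 kcal/mol. Hold that basis set and swap the functional: in electronic energy in the gas phase, the change from B3LYP-D3(BJ)/def2-SVP to M06-2X/6-31G(d)//B3LYP-D3(BJ)/def2-SVP raises the barrier, counted from the reactant at its lowest located minimum, by 1.3 kcal/mol. Now a third functional, back on the basis set of the geometry: in electronic energy in the gas phase, the change from B3LYP-D3(BJ)/def2-SVP to PBE0-D3(BJ)/def2-SVP//B3LYP-D3(BJ)/def2-SVP lowers the barrier, counted from the reactant at its lowest located minimum, by 2.6 kcal/mol. Keep that functional and change the basis set again: in electronic energy in the gas phase, the change from B3LYP-D3(BJ)/def2-SVP to PBE0-D3(BJ)/def2-TZVP//B3LYP-D3(BJ)/def2-SVP lowers the barrier, counted from the reactant at its lowest located minimum, by 2.2 kcal/mol. Finally, a fourth functional on that basis set: in electronic energy in the gas phase, the change from B3LYP-D3(BJ)/def2-SVP to ωB97M-V/def2-TZVP//B3LYP-D3(BJ)/def2-SVP moves the barrier, counted from the reactant at its lowest located minimum, by 0.3 kcal/mol, which counts as about the same.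

Now the barriers themselves, opening with the geometry's own level.

Keeping the structures of the saddle point and of the minima on both sides as B3LYP-D3(BJ)/def2-SVP gave them, the barrier in electronic energy above the reactant at its lowest located minimum in the gas phase is 22.8 kcal/mol at B3LYP-D3(BJ)/def2-SVP, 25.8 kcal/mol at B3LYP-D3(BJ)/6-31G(d), 24.1 kcal/mol at M06-2X/6-31G(d), 20.2 kcal/mol at PBE0-D3(BJ)/def2-SVP, 20.6 kcal/mol at PBE0-D3(BJ)/def2-TZVP and 22.5 kcal/mol at ωB97M-V/def2-TZVP.

Then the two ends of the step, in the same order of levels. The step as drawn comes out with a reaction energy of -49.8 kcal/mol in electronic energy between the separate, relaxed molecules of the two sides at B3LYP-D3(BJ)/def2-SVP in the gas phase. The swap of basis set brings a reaction energy of -48.3 kcal/mol in electronic energy between the separate, relaxed molecules of the two sides at B3LYP-D3(BJ)/6-31G(d)//B3LYP-D3(BJ)/def2-SVP in the gas phase. The swap of functional on that basis set brings a reaction energy of -49.1 kcal/mol in electronic energy between the separate, relaxed molecules of the two sides at M06-2X/6-31G(d)//B3LYP-D3(BJ)/def2-SVP in the gas phase. The third functional brings a reaction energy of -51.4 kcal/mol in electronic energy between the separate, relaxed molecules of the two sides at PBE0-D3(BJ)/def2-SVP//B3LYP-D3(BJ)/def2-SVP in the gas phase. Its change of basis set brings a reaction energy of -50.5 kcal/mol in electronic energy between the separate, relaxed molecules of the two sides at PBE0-D3(BJ)/def2-TZVP//B3LYP-D3(BJ)/def2-SVP in the gas phase. The fourth functional brings a reaction energy of -47.6 kcal/mol in electronic energy between the separate, relaxed molecules of the two sides at ωB97M-V/def2-TZVP//B3LYP-D3(BJ)/def2-SVP in the gas phase.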